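Question: in the step `Fc1c(F)c(F)c(-[c:8]2nc[cH:5][n:1][n:3]2)c(F)c1F.c1csc([C:2]#[CH:6])c1>>Fc1c(F)c(F)c(-[c:8]2nc[cH:5][cH:6][c:2]2-c2cccs2)c(F)c1F.[N:1]#[N:3]`, which bonds change between which atoms, and how is the barrier of this step to be read for a further step of its class?

A pentafluorophenyl group, a benzene ring with five fluorine atoms, sits on C8 of the triazine. C8 is bonded to N3 and to the one ring nitrogen that carries no label. C5, the other reacting carbon of this ring, bears a hydrogen and is bonded to N1, and N1 is bonded to N3. In the alkyne, C2 bears a thiophene ring, joined through the ring carbon next to sulfur, and C6 bears a hydrogen.

As drawn, from left to right, this step is a Diels-Alder reaction of a triazine or pyridazine with an alkyne in which dinitrogen leaves in the same kinetic step. From the saddle point the path followed at this level leads down to the aromatic ring and dinitrogen and passes the bicyclic adduct's geometry without stopping at a minimum.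

C8 and C5 stand opposite each other in the six-membered triazine ring, and these are the two carbons that the alkyne bonds to. C2 goes to C8, so C8-C2 forms; C6 goes to C5, so C5-C6 forms. C8-N3 breaks and N1-C5 breaks, and N1 and N3 leave as dinitrogen, with N3-N1 as its triple bond. C2-C6, the triple bond of the alkyne, becomes a bond of the new ring. That new six-membered ring is a pyridine, with the pentafluorophenyl group and the thiophene ring on the neighbouring carbons C8 and C2, and a hydrogen on each of C6 and C5.

The two barriers are taken from the separated molecules; one level serves throughout, B3LYP-D3(BJ)/def2-SVP in the gas phase, for geometries and harmonic frequencies too; in this class two molecules meet at the saddle point. Vibrations keep half a quantum each even at absolute zero: the zero-point energy; its change on the way to the saddle point goes into the barrier. In electronic energy the barrier is 11.9 kcal/mol, with zero-point energy 12.4 kcal/mol: this step's correction comes to +0.5 kcal/mol. With 296 of the class's steps counted the median correction is +0.8 kcal/mol; four in five range from +0.5 kcal/mol to +1.1 kcal/mol; the step told here lies at the lower end of that range. With 0.8 kcal/mol added, the electronic barrier met the barrier with zero-point energy within 0.3 kcal/mol in at least four of five counted steps; the same serves for a further step of the class. 11.9 kcal/mol plus 0.8 kcal/mol makes 12.7 kcal/mol; computed: 12.4 kcal/mol; the gap, 0.3 kcal/mol, lies inside the margin.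

How often such an estimate holds was counted on some computed cases of the class; for further cases it may hold less often.

On the same geometries the more reliable ωB97M-V/def2-TZVP gives this step an electronic barrier of 23.4 kcal/mol.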